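In `[H]/N=[CH:9]/[CH:3]=[C:4](/N)O>>N=[C:9]=[CH:3][CH:4](N)O`, C4-H9 forms. C9-H9 breaks in the same step. What changes in this step is this: a carbon-hydrogen bond forms, a carbon-hydrogen bond breaks, a carbon-carbon single bond becomes a double bond and a carbon-carbon double bond becomes a single bond; the class of this step holds steps that start from one molecule, taken from a public data set and computed anew, that share one pattern of such changes with it. In the steps of one class the same bonds change and the same ones share an atom; the members have at most 8 non-hydrogen atoms. The reactant is an open chain of three carbons, C9, C3 and C4, with an imine at one end and an enol carbon bearing an amino group at the other. C9 is the imine carbon: it carries H9, a double bond to a nitrogen with a hydrogen of its own, and a single bond to C3. C3 carries one hydrogen and a double bond to C4. C4 bears the amino group and a hydroxyl group and has no hydrogen. H9 passes from C9 to C4 across C3, which lies between them. At the saddle point the reacting atoms C9, C3, C4 and H9 form a ring of four atoms. C3-C9 rises to a double bond and C4-C3 drops to a single bond. The product `N=[C:9]=[CH:3][CH:4](N)O` is a ketenimine, with nitrogen, C9 and C3 joined by two consecutive double bonds, and C4 is now a saturated carbon that bears the former H9. Electronic energies in the gas phase, barriers from the minimum at the reactant end of the path; both levels on geometries from B3LYP-D3(BJ)/def2-SVP. This step's barrier is 69.1 kcal/mol at B3LYP-D3(BJ)/def2-SVP and 71.6 kcal/mol at ωB97M-V/def2-TZVP: it moves by +2.5 kcal/mol. Over 194 steps of the class, computed alike, that change has a median of +2.6 kcal/mol; its middle eight tenths run from +1.6 kcal/mol to +4.5 kcal/mol: this step lies inside that span. The barrier at ωB97M-V/def2-TZVP of a next step computed alike is estimated by its barrier at B3LYP-D3(BJ)/def2-SVP with the class's median added, give or take 1.9 kcal/mol: in the class itself that held for eight of ten or more of the steps. For this step the sum of 69.1 kcal/mol and the median is 71.7 kcal/mol; the barrier at ωB97M-V/def2-TZVP is 71.6 kcal/mol, 0.1 kcal/mol away, within the allowance; without the median the distance is 2.5 kcal/mol. The 194 steps counted include this step.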